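`N1([C:2](=[O:9])[N:4]2[CH2:1][CH2:3][CH:8]([O:7]C)[CH2:5][CH2:6]2)CC(C1)c1nc(no1)-c1cc(Cl)ccc1`

A: A methoxy group hangs on C8, and N4 carries the carbonyl carbon C2, whose other bond runs to the nitrogen of an azetidine. That azetidine bears an oxadiazole, which in turn holds a chlorophenyl ring.

B: Show me the whole molecule. `N1([C:2](=[O:9])[N:4]2[CH2:1][CH2:3][CH:8]([O:7]C)[CH2:5][CH2:6]2)CC(C1)c1nc(no1)-c1cc(Cl)ccc1`

A: No bond forms or breaks: this is a piperidine ring passing out of its chair.

B: What supplied the numbers for this motion?

A: Behind both geometries and energies stands OrbMol v2, a neural network potential.

B: The ring runs N4-C1-C3-C8-C5-C6 and closes back on N4, with the methoxy carbon on O7 and the carbonyl oxygen O9 outside it. Which way does O7 point at the start, and what shape does the ring reach?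

A: In the chair, O7 on C8 is equatorial. From the chair the ring goes over to a twist-boat.

B: What happens at N4 along the way, and about the N4-C2 bond?

A: The sum of the three bond angles at N4 goes from about 355° in the chair to 359° in the transition state and to about 360° in the twist-boat. The twist about N4-C2 (zero when flat) measures about 15° at the transition state.

B: What stands behind those geometries?

A: The potential imitates ωB97M-V in def2-TZVPD.

B: And what does the climb cost?

A: Gas-phase electronic energy is meant, counted from the first minimum. The chair crosses a 7.3 kcal/mol barrier.

B: The path was traced from a single initial conformer. Where does the path end?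

A: The second minimum sits 2.9 kcal/mol above the first. The twist-boat faces a barrier of 4.4 kcal/mol for the way back.

B: And beyond this one path?

A: Other ways out of this chair, and the other chair, were not computed.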